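Student: How high does the barrier come out when `CC1=CCC[C@H]1O` gives up dihydrogen, and how far have the bonds changed at the saddle point?

Tutor: Let me begin with somebody who saw only the drawn structures. The forecaster thought at once of a single cyclic event in which both hydrogens leave as one molecule. The forecaster reasoned that two strong bonds from carbon to hydrogen are paid for by only one bond between the hydrogens and a conjugated diene, so the step should cost energy overall. It reasoned that the conjugation of the product should take something off the barrier, and that the hydroxyl group should matter very little to the reacting atoms. The forecaster held that a step so costly overall should have a transition state that looks like the product. The forecaster therefore pictured the bond from the methyl carbon to its hydrogen as strongly stretched, and it pictured the two hydrogens as already close to one another.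

Now the structures themselves, with labels: `O[C@@H]1C[CH2:3][CH:4]=[C:6]1[CH3:7]>>O[C@@H]1C[CH:3]=[CH:4][C:6]1=[CH2:7].[H][H]`. H7 stands on the methyl carbon C7, and H3 stands on the ring carbon C3. C7-H7 breaks, C3-H3 breaks, and H7-H3 forms. C7-C6 rises to a double bond, C6-C4 drops to a single bond, and C4-C3 rises to a double bond. The six reacting atoms H7, C7, C6, C4, C3 and H3 form a ring at the transition state.

What does that ring look like? In the reactant the calculation gives C7-H7 measuring 1.09 Å in the reactant as the data set optimised it and C3-H3 measuring 1.09 Å. At the saddle point it gives 1.04 Å for H7-H3 and 1.51 Å for C7-H7 and 1.52 Å for C3-H3 at the transition state, with a single imaginary frequency of 1833i cm-1. On the product side the calculation gives H7-H3 measuring 0.75 Å in the products as the data set optimised them together.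

For the share of change in each bond a convention is needed: bond orders are Wiberg bond orders in the IAO basis and charges are IAO charges, at B3LYP-D3(BJ)/def2-SVP on the data set's geometries. On the two bonds from carbon to hydrogen: the bond order of C7-H7 at the transition state, 0.44, and that of C3-H3, 0.42, are about the same. The calculation also gives an H7-H3 bond order of 0.46 at the transition state. Along the carbon chain it gives a C7-C6 bond order of 1.43, a C6-C4 bond order of 1.39 and a C4-C3 bond order of 1.42. As an average over the three bonds to hydrogen, the three forming and breaking bonds have made 52% of their change in bond order on average.

Next the energies, and again a convention stands in front: energies are given in electronic energy at ωB97X-D3/def2-TZVP in the gas phase, unless something else is named, and a barrier is counted from the reactant as the data set optimised it. The energies at ωB97X-D3/def2-TZVP are those of the data set of Grambow, Pattanaik and Green; the set checked that the motion of the imaginary mode fits the bonds that change and reports no path followed down from the saddle point; bond orders, charges and any energy named at B3LYP-D3(BJ)/def2-SVP are ours, on the data set's geometries. For the forward step the calculation gives a 93.5 kcal/mol barrier in electronic energy at ωB97X-D3/def2-TZVP in the gas phase (above the reactant as the data set optimised it). Between the two sides it gives a reaction energy of 37.5 kcal/mol in electronic energy at ωB97X-D3/def2-TZVP in the gas phase (between the two sides as the data set optimised them). For the way back it gives a 56.0 kcal/mol reverse barrier in electronic energy at ωB97X-D3/def2-TZVP in the gas phase (above the products as the data set optimised them together, as one complex).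

That leaves the verdicts, guess by guess. On the height: the blind forecast of 67.0 kcal/mol for the barrier in electronic energy at ωB97X-D3/def2-TZVP in the gas phase (above the reactant as the data set optimised it) came out 26.5 kcal/mol too low. On the look of the saddle point: the blind forecast that the transition state would be late does not hold: this is a central transition state. On the distance between the two hydrogens: the blind forecast of 1.00 Å for H7-H3 at the transition state came out 0.04 Å too short, which counts as a hit. On the methyl bond: the forecast of 1.45 Å for C7-H7 came out 0.06 Å too short, which counts as a hit.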